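`CC(C)(C)[S@@:5](=[O:7])[S:1][CH2:3]c1c(F)c(F)c(F)c(F)c1F`

Notes to self on this one, starting from the reactant. S5 carries a tert-butyl group, a double bond to O7 and a single bond to S1, and the drawing gives it a defined configuration. S1 has two neighbours, S5 and C3, and stands as the link between the sulfinyl sulfur and the benzylic carbon. C3 is a methylene carbon: it holds two hydrogens, one of them H3, and a benzene ring. That ring has five fluorine atoms on it, one on every ring carbon other than the one joined to C3.

The step as drawn: `CC(C)(C)[S@@:5](=[O:7])[S:1][CH2:3]c1c(F)c(F)c(F)c(F)c1F>>CC(C)(C)[S:5][OH:7].Fc1c(F)c(F)c([CH:3]=[S:1])c(F)c1F`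

The step drawn here, read from left to right, is a syn elimination of a thiosulfinate over five centres, giving a thiocarbonyl compound and a sulfenic acid.

One molecule goes in and two come out. H3 moves from C3 to O7: H3-C3 breaks and the new H3-O7 bond forms. S1-S5 breaks in the same step, and that cut separates the two products. At the saddle point the reacting atoms form a ring of five atoms: C3, S1, S5, O7 and H3. C3-S1 rises to a double bond and S5-O7 drops to a single bond. In the sulfenic acid, O7 now bears the former H3, and S5 has the tert-butyl group and O7 as its two neighbours. In the thiocarbonyl compound, C3 bears one hydrogen, the fluorinated ring and a double bond to S1, and S1 has no other neighbour.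

Gas phase, electronic energies, barriers from the reactant at its lowest located minimum; the geometries come from B3LYP-D3(BJ)/def2-SVP. This step's barrier is 14.9 kcal/mol at B3LYP-D3(BJ)/def2-SVP and 24.0 kcal/mol at ωB97M-V/def2-TZVP: it moves by +9.1 kcal/mol. In its class 96 steps are computed alike, median move +10.6 kcal/mol; eight of ten of those steps lie between +9.5 kcal/mol and +11.8 kcal/mol: this step lies under the lower end of that span. Take what B3LYP-D3(BJ)/def2-SVP gives for the barrier of a next step computed alike, add the class's median, and the result estimates the ωB97M-V/def2-TZVP barrier within an allowance of 1.2 kcal/mol: it held in eight of ten or more of these steps. Before anything is added, this step's two barriers stand 9.1 kcal/mol apart; with the median added the sum reads 25.5 kcal/mol and misses by 1.5 kcal/mol: outside the allowance. This step belongs to the 96 steps counted.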